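Which bonds have to be made and broken in `C/[N+:1]([CH2-:6])=[CH:7]/C#N.C1CC1[CH:3]=[CH2:2]>>C[N:1]1[CH2:6][C@@H:3](C2CC2)[CH2:2][C@H:7]1C#N`?

As drawn, from left to right, this step is a 1,3-dipolar cycloaddition of an azomethine ylide to an alkene.

Two bonds form, C7-C2 and C6-C3, and no bond breaks outright. In the alkene, C2-C3 drops to a single bond, and in the ylide, so does N1-C7.

What does the ylide carry at its reacting atoms? N1 bears a formal positive charge and a methyl group. It is joined by a single bond to C6, a methylene carbon with a formal negative charge, and by a double bond to C7. C7 bears one hydrogen and the cyano group. The two formal charges cancel, and the molecule as a whole is neutral. The two ends of this three-atom stretch, C6 and C7, are the carbons that take up the new bonds.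

What does the alkene carry? C2 is a plain methylene end with two hydrogens. C3 bears one hydrogen and a cyclopropyl group, a three-membered ring of carbons that stands unchanged in the product.

Which end meets which? C7, the carbon with the cyano group, bonds to the methylene end C2. C6, the methylene end of the ylide, bonds to C3, the carbon with the cyclopropyl group.

What is new in the product? It has a saturated five-membered ring of N1, C6, C3, C2 and C7, with no formal charges left. N1 is now a neutral ring nitrogen that keeps its methyl group. C3 and C7, linked through C2, are stereocentres, each drawn with a defined configuration.

Counted from the complex of the two partners: electronic energies, gas phase, geometries from B3LYP-D3(BJ)/def2-SVP throughout. Counted from the separated molecules this step's barrier at B3LYP-D3(BJ)/def2-SVP is negative, -1.2 kcal/mol: the two first bind to a complex 6.9 kcal/mol below them, and the saddle point still lies below where they started; so the barriers here count from that complex. Keep basis-set superposition in mind: with a double-zeta basis, partners that sit close use each other's basis functions, so the complex and the saddle point both come out a few kcal/mol too low relative to the separated molecules.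

From B3LYP-D3(BJ)/def2-SVP to B3LYP-D3(BJ)/def2-TZVP this step's barrier goes from 5.7 kcal/mol to 7.5 kcal/mol: by +1.8 kcal/mol. Over 308 steps of the class, computed alike, that change has a median of +1.4 kcal/mol; its middle eight tenths run from +0.8 kcal/mol to +1.9 kcal/mol: this step lies inside that span. Add the class's median to a barrier at B3LYP-D3(BJ)/def2-SVP: in eight of ten or more of these steps the sum lay within 0.6 kcal/mol of the barrier at B3LYP-D3(BJ)/def2-TZVP; on a next step of the class allow for as much. For this step too the sum came within the allowance: 7.1 kcal/mol, 0.4 kcal/mol from its barrier at B3LYP-D3(BJ)/def2-TZVP; with nothing added the two barriers lie 1.8 kcal/mol apart; this step is one of the 308 steps counted.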